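A: Start at the reactant end of the path: `[OH+]=C([CH:8]=[CH2:1])/[C:4](C(F)(F)F)=[CH:9]/C(F)(F)F>>OC1=[C:4](C(F)(F)F)[C@@H:9](C(F)(F)F)[CH2:1][CH+:8]1`. The formal positive charge stands on the oxygen of a hydroxyl group, and that oxygen is double-bonded to a carbon that carries no label.

B: What is attached to that carbon?

A: Two branches. One begins at C8, which is double-bonded to the methylene end C1. The other begins at C4, which is double-bonded to C9. C4 carries one trifluoromethyl group; C9 carries the second one and a hydrogen.

B: Going by the drawing, which atoms meet?

A: C1 and C9. The bond C1-C9 forms.

B: And the rest of the drawn product?

A: The product holds a five-membered ring. C1-C8 drops to a single bond, and so does C4-C9. The unlabelled carbon is now double-bonded to C4, and its oxygen is singly bonded to it. The formal positive charge stands on C8. C9 is a stereocentre, bonded to C4, C1, a hydrogen and its trifluoromethyl group.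

B: What step is this?

A: The step drawn here, read from left to right, is a Nazarov cyclisation.

B: Then on to the calculation. On what terms do we read it?

A: For the energies, the level is B3LYP-D3(BJ)/def2-SVP in the gas phase and the energies are given in electronic energy, unless something else is named; a barrier is counted from the minimum at the reactant end of the path. For the bonds, the bond orders are of Wiberg's kind, in the IAO basis.

B: How far apart do C1 and C9 stand at the opening of the stretch in which the bonds change?

A: 3% into the stretch of the path in which the bonds change, the electronic energy at B3LYP-D3(BJ)/def2-SVP in the gas phase stands at 6.8 kcal/mol above the minimum at the reactant end of the path; C1-C9 is 2.69 Å long (bond order 0.08).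

B: Where does the transition state lie?

A: The transition state lies at 54% of the stretch of the path in which the bonds change.

B: How high is it?

A: The calculation gives a barrier of 15.7 kcal/mol in electronic energy above the minimum at the reactant end of the path at B3LYP-D3(BJ)/def2-SVP in the gas phase, beside a barrier of 16.2 kcal/mol in electronic energy above the minimum at the reactant end of the path at ωB97M-V/def2-TZVP//B3LYP-D3(BJ)/def2-SVP in the gas phase.

B: How far has the bond change come at the transition state?

A: Judged by how far the bond change has come at the transition state, 41% (under 40% early, over 60% late), the transition state is central; the per cent of the stretch says where it lies on the way, which is another measure.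

B: At what point of the stretch is C1-C9 at half of its change?

A: C1-C9 reaches half of its change at 60% of the stretch of the path in which the bonds change.

B: How long is C1-C9 at the last point we follow?

A: 97% into the stretch of the path in which the bonds change, the electronic energy at B3LYP-D3(BJ)/def2-SVP in the gas phase stands at 0.3 kcal/mol above the minimum at the reactant end of the path; C1-C9 is 1.58 Å long (bond order 0.93). The point at 97% of that stretch is not the path's end: its energy stands 8.7 kcal/mol above the minimum at the product end of the path. The step has a reaction energy of -8.4 kcal/mol in electronic energy between the minima at the two ends of the path at B3LYP-D3(BJ)/def2-SVP in the gas phase.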